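Read straight from the structures, the reaction `O=Cc1ccc([C:2]#[N+:7][S-:6])cc1.Br[C:3]#[CH:8]>>O=Cc1ccc(-[c:2]2[n:7][s:6][cH:8][c:3]2Br)cc1` has a benzene ring carrying an aldehyde group on the reacting carbon C2, a bromine atom on the reacting carbon C3, and a hydrogen atom on the reacting carbon C8. The step drawn here, read from left to right, is a 1,3-dipolar cycloaddition of a nitrile sulfide to an alkyne. The nitrile sulfide `O=Cc1ccc([C:2]#[N+:7][S-:6])cc1` offers a chain of three atoms, C2, N7 and S6. C2 is joined to N7 by a triple bond, N7 carries a formal positive charge, and S6, at the end of the chain, carries a formal negative charge and bears no substituent. The aldehyde group stands para to C2 on the benzene ring and is drawn alike on both sides of the reaction. The alkyne `[CH:8]#[C:3]Br` consists of C3 and C8, joined by a triple bond, with one substituent on each carbon. Both partners have two unlike ends, so two pairings can be drawn. The pairing drawn here joins C2 to the bromine-bearing carbon and S6 to the hydrogen-bearing carbon. Two bonds form, C2-C3 and S6-C8, and every atom of both reactants stays in the product. C2-N7 and C3-C8, each drawn as a triple bond in its reactant, appear as ring bonds in `O=Cc1ccc(-[c:2]2[n:7][s:6][cH:8][c:3]2Br)cc1`. New in that product is an isothiazole, a five-membered ring of C2, N7, S6, C8 and C3, drawn without formal charges. In it C2 bears the benzene ring, C3 bears the bromine atom, and C8 bears the hydrogen atom. Barriers from the separated molecules, in electronic energy, in the gas phase, on geometries optimised at B3LYP-D3(BJ)/def2-SVP. This step's barrier is 16.2 kcal/mol at B3LYP/def2-SVP and 7.8 kcal/mol at B3LYP-D3(BJ)/def2-SVP: it moves by -8.4 kcal/mol. That move has a median of -8.1 kcal/mol in its class (298 steps computed alike) and runs from -10.0 kcal/mol to -6.1 kcal/mol in eight of ten: this step lies inside that span. In eight of ten or more of these steps the class's median, added to the barrier at B3LYP/def2-SVP, gave the barrier at B3LYP-D3(BJ)/def2-SVP to within 2.0 kcal/mol: on a next step of the class computed alike allow for that much. This step's own sum, 8.1 kcal/mol, misses its barrier at B3LYP-D3(BJ)/def2-SVP by 0.3 kcal/mol: within the allowance.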